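How far along its path does the saddle point of this step lie, and where does the step stand among others of its class?

On the nitrone `C1CC1[N+:6](=[CH2:9])[O-:5]`, N6 bears a cyclopropyl ring and a positive formal charge, O5 sits on N6 and bears a negative formal charge, and C9 is a methylene end with two hydrogens and no further group, joined to N6 by a double bond. The alkene `C/[CH:1]=[CH:2]/C=O` has its double bond between C1 and C2. C1 bears a methyl group and one hydrogen, C2 bears a formyl group and one hydrogen, and the methyl and formyl groups stand trans across the double bond. The formyl carbon is therefore the atom next to C2, and the carbon-oxygen double bond of that group lies directly beside the alkene. The product as drawn is `C[C@H:1]1[CH2:9][N:6](C2CC2)[O:5][C@@H:2]1C=O`.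

As drawn, from left to right, this step is a 1,3-dipolar cycloaddition of a nitrone to an alkene.

The nitrone brings a chain of three reacting atoms, C9, N6 and O5, and the alkene brings two, C1 and C2. Two bonds form. C9-C1 joins the methylene end of the nitrone to the alkene carbon that bears the methyl group. O5-C2 joins the oxygen of the nitrone to the alkene carbon that bears the formyl group. C9-N6 drops to a single bond, and C1-C2 drops to a single bond. The formal charges on N6 and O5 are gone in the drawn product, which is neutral at every atom. The ring of the product holds five atoms, in the order C1, C9, N6, O5, C2. In that ring C1 keeps its methyl group, C2 keeps its formyl group, and N6 keeps its cyclopropyl ring, while C9 is a ring methylene between C1 and N6. C1 and C2 are both stereocentres as drawn. In the transition state the reacting atoms form a ring of five atoms, and its shape is endo, with the formyl group s-cis to the C1-C2 double bond.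

Counted from the complex of the two partners, the energies are electronic, at B3LYP-D3(BJ)/def2-SVP in the gas phase; how far a bond has come is measured by the share made of its change in Wiberg bond order from end to end of the path. 12.1 kcal/mol up to the saddle point, -16.7 kcal/mol from end to end of the path. At the saddle point C9-C1 measures 2.00 Å (bond order 0.50) and O5-C2 measures 2.35 Å (bond order 0.23). 37%: so far, on the mean, the two forming bonds have come at the saddle point; over 415 steps of the class, computed alike, the median is 39%, and the middle eight tenths run from 30% to 42%: this step lies inside that span. Cut in two at their median reaction energy, -20.9 kcal/mol, these steps part so: the more downhill half has its saddle points at a median of 37%, the other half at 41%: in this class the bonds have come less far at the saddle points of the more downhill steps; this step is of the less downhill half. Its class beside two others computed alike, in the order of their median reaction energies; each gives that median and the median of how far the bonds have come at the saddle points: 410 steps of the kind a 1,3-dipolar cycloaddition of a nitrile sulfide to an alkene: -33.6 kcal/mol, 27%; this step's own class, 415 steps: -20.9 kcal/mol, 39%; 46 steps of the kind a 1,3-shift of a silyl group from nitrogen to oxygen: +9.2 kcal/mol, 51%. Eight of ten or more of the steps of this step's class keep within 9 points of its median; allow for as much on a next step of the class; less far the more downhill that next step is. At the more reliable ωB97M-V/def2-TZVP the median reaction energy for the 1,3-dipolar cycloaddition of a nitrile sulfide to an alkene would be about -44 kcal/mol in place of -33.6 kcal/mol.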